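In `C/C=[C:6](O)\[C:8](=[CH:2]\N)[NH2:4]>>C/C=[C:6](/O)[CH:2](N)[C-:8]=[NH2+:4]`, the bond that has to be made is C6-C2: C6-C2 forms. The bond that has to be broken is C6-C8: C6-C8 breaks. Sorted by what happens to the bonds, this step stands with steps that start from one molecule, from a public data set, recomputed at one level, in which likewise a carbon-carbon bond forms, a carbon-carbon bond breaks, a carbon-nitrogen single bond becomes a double bond and a carbon-carbon double bond becomes a single bond. The class takes in which changing bonds share an atom and leaves out all else in a structure; in size the members go up to 10 non-hydrogen atoms.

The reactant `C/C=[C:6](O)\[C:8]([NH2:4])=[CH:2]\N` is an open chain of five carbon atoms with two carbon-carbon double bonds, one on each side of the single bond C6-C8. C6 carries a hydroxyl group and is doubly bonded to an unlabelled carbon, which bears one hydrogen and a methyl group. C8 carries the amino group of N4 and is doubly bonded to C2. C2 carries one hydrogen and a second amino group. C6 and C2 are both attached to C8 and share no bond with each other. In the same step, C8-N4 rises to a double bond and C8-C2 drops to a single bond. In the product `C/C=[C:6](/O)[CH:2](N)[C-:8]=[NH2+:4]`, C2 has four single bonds: to its hydrogen, its amino group, C6 and C8. C8 now has two neighbours, C2 and N4, carries no hydrogen and bears a formal negative charge, while N4, with its two hydrogens, bears a formal positive charge. At the saddle point, three of the four labelled atoms, C6, C2 and C8, form a ring, and N4 lies outside it.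

The two barriers are taken from the minimum at the reactant end of the path; one level serves throughout, B3LYP-D3(BJ)/def2-SVP, for geometries and harmonic frequencies too; free energies are for an ideal gas at 1 atm, 298.15 K; in this class one molecule passes through the saddle point. From electronic to Gibbs free energy a barrier adds three changes: zero-point energy, thermal enthalpy, and entropy times minus the temperature. This step's barrier goes from 56.8 kcal/mol in electronic energy to 55.8 kcal/mol in free energy: by -1.0 kcal/mol. Over 110 counted steps of the class: a median correction of -1.6 kcal/mol, -2.5 kcal/mol to -0.8 kcal/mol for four in five; this step's correction lies inside that range. Taking 1.6 kcal/mol off the electronic barrier of each of these steps gave the one in free energy to within 0.9 kcal/mol in at least four cases in five: the margin to keep. Here: 56.8 kcal/mol less 1.6 kcal/mol leaves 55.2 kcal/mol, against 55.8 kcal/mol computed: 0.6 kcal/mol apart, inside the margin.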